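At the board we start with what is drawn: `C[c:9]1c(=O)o[cH:7][cH:4][cH:8]1.FC(F)(F)[C:6]#[CH:3]>>C[C@@:9]12C(=O)O[C@@H:7]([CH:4]=[CH:8]1)[CH:3]=[C:6]2C(F)(F)F`. C9 carries the methyl group and sits next to the carbonyl carbon of the ester group. C7 carries a hydrogen and sits next to the ring oxygen. Both lie in a six-membered ring, with C8 and C4 between them. On the alkyne, C6 carries the trifluoromethyl group and C3 carries a hydrogen.

The step drawn here, read from left to right, is a Diels-Alder reaction of a 2-pyrone with an alkyne.

Two bonds form, C9-C6 and C7-C3, so a bridged bicycle results that keeps the ester group, with C8-C4 and C6-C3 drawn as double bonds.

Let us hear the forecaster before we open the calculation. The forecaster reasoned that the ring oxygen donates into the diene and that C7 is the natural point of first contact. The forecaster thought that the adjacent carbonyl and the methyl group would hold C9 back. The forecaster argued that the trifluoromethyl group makes the remote carbon C3 the site for nucleophilic approach. C7-C3 should then form first and C9-C6 should close later. The forecaster argued that neither partner carries groups able to support a zwitterionic or diradical intermediate, so the path should run in one stage. The transition state should sit central on the path. The forecaster judged that disrupting the pyranone ring would cost energy and that the electron-poor alkyne would lower the barrier.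

Now we walk the path from the reactant end. Energies are given in electronic energy at B3LYP-D3(BJ)/def2-SVP in the gas phase, unless something else is named, and a barrier is counted from the complex of the two partners. By bond order is meant the Wiberg bond order in the IAO basis, by charge the IAO charge.

Put the pointer on C9-C6 and C7-C3: at 4% of the stretch of the path in which the bonds change the electronic energy at B3LYP-D3(BJ)/def2-SVP in the gas phase is 14.5 kcal/mol above the complex of the two partners, with C9-C6 at 2.73 Å (bond order 0.05), C7-C3 at 2.57 Å (0.07).

Where on this stretch does the transition state lie? The transition state lies at 38% of the stretch of the path in which the bonds change. The blind forecast that the transition state would be central does not hold: judged by how far the bond changes have come at the transition state, 32% on average (under 40% early, over 60% late), the transition state is early; the per cent of the stretch says where it lies on the way, which is another measure.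

How high is that saddle? The calculation gives a 26.9 kcal/mol barrier in electronic energy above the complex of the two partners at ωB97M-V/def2-TZVP//B3LYP-D3(BJ)/def2-SVP in the gas phase. Beside it stands a 23.6 kcal/mol barrier in electronic energy above the complex of the two partners at B3LYP-D3(BJ)/def2-SVP in the gas phase. The blind forecast of 23.0 kcal/mol for the barrier in electronic energy above the complex of the two partners at B3LYP-D3(BJ)/def2-SVP in the gas phase was 0.6 kcal/mol too low, which counts as a hit.

Do C7-C3 and C9-C6 change together or one after the other? C7-C3 is half changed at 46% of the stretch of the path in which the bonds change, and C9-C6 is half changed at 55% of that stretch. The blind forecast that C7-C3 would change before C9-C6 along the path has the numbers leaning its way: they put C7-C3 ahead, though not by enough on every measure for a firm call.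

For the profile as a whole, the forecast that the path would run in one stage holds: the path runs in one stage.

Back to C9-C6 and C7-C3: at 75% of the stretch of the path in which the bonds change the electronic energy at B3LYP-D3(BJ)/def2-SVP in the gas phase is 0.8 kcal/mol below the complex of the two partners, with C9-C6 at 2.03 Å (bond order 0.69), C7-C3 at 1.66 Å (0.89).

At 75% of that stretch the path is not yet at its end: the energy there lies 33.6 kcal/mol above the minimum at the product end of the path. The step carries a reaction energy of -34.4 kcal/mol in electronic energy between the minima at the two ends of the path at B3LYP-D3(BJ)/def2-SVP in the gas phase.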